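`CO[B:7](OC)[CH2:2]/[CH:5]=[CH:9]\C.FC(F)[CH:4]=[O:8]`

C9-C4 and B7-O8 have to be made and C2-B7 has to be broken in `CO[B:7](OC)[CH2:2]/[CH:5]=[CH:9]\C.FC(F)[CH:4]=[O:8]>>CO[B:7](OC)[O:8][C@H:4](C(F)F)[C@@H:9](C)[CH:5]=[CH2:2]`. The step drawn here, read from left to right, is an allylboration of an aldehyde. On the left stands an allylic boronate: B7 carries two methoxy groups and is bound to the methylene carbon C2, which is attached to C5. C5 and C9 share a double bond, drawn cis, and C9 bears a methyl group. Its partner is difluoroacetaldehyde, in which the carbonyl carbon C4 bears one hydrogen and a difluoromethyl group and is double-bonded to O8. On the right stands one molecule, a borate ester: B7 has three oxygens around it, namely the two methoxy oxygens and O8, and no carbon. B7 passes from C2 to O8. C4 now carries O8, its hydrogen, the difluoromethyl group and C9. C5-C2 rises to a double bond, which makes a terminal vinyl group on C9. C9-C5 and O8-C4 each drop to a single bond. C4 and C9 are neighbouring stereocentres in the product, each drawn with a set configuration; neither is a stereocentre in the reactants. Both levels are run on one set of geometries, from B3LYP-D3(BJ)/def2-SVP; the energies are electronic, in the gas phase; by reaction energy is meant the difference between the separate, relaxed molecules of the two sides. At B3LYP/def2-SVP this step's reaction energy is -48.6 kcal/mol; at B3LYP-D3(BJ)/def2-SVP it is -53.4 kcal/mol; the shift is -4.8 kcal/mol. For this class (98 counted steps), the same change of level shifts the reaction energy by -5.9 kcal/mol in the median, by -7.0 kcal/mol to -4.7 kcal/mol in eight of ten; this step, one of those counted, lies inside that span. On a further step of the class, the reaction energy at B3LYP-D3(BJ)/def2-SVP is estimated as the one at B3LYP/def2-SVP less 5.9 kcal/mol, allowing 1.2 kcal/mol, that span's farthest reach from its median; such a margin covers the move from one level to the other and says nothing of the error left at the second. On this step: -48.6 kcal/mol less 5.9 kcal/mol gives -54.5 kcal/mol, where B3LYP-D3(BJ)/def2-SVP gives -53.4 kcal/mol; the difference, 1.1 kcal/mol, is inside the margin.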